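The starting molecule is an imidic acid: a carbon-nitrogen double bond with a methyl group on nitrogen and a hydroxyl group on carbon, joined to a quaternary carbon that holds two methyl groups and a cyano group. The cyano group changes its seat.

`C/[N:7]=[C:3](\O)[C:4](C)(C)[C:9]#N>>C[N:7]([C:9]#N)[C:3](O)=[C:4](C)C`

N7-C9 forms and C4-C9 breaks, and the reacting atoms form a ring of four atoms at the transition state.

Reactant end of the path, transition state, product end: in that order, the labelled atoms' IAO charges, at B3LYP-D3(BJ)/def2-SVP, in e: C9 0.14, 0.13, 0.19; C4 0.01, -0.10, -0.02; C3 0.34, 0.38, 0.24; N7 -0.33, -0.13, -0.19.

C4 is the quaternary carbon with the two methyl groups, the atom that the cyano group leaves, and on the way to the transition state C4 has become more negative by 0.11 e: the largest such shift among the labelled atoms. N7 is the imine nitrogen with its methyl group, the atom at which the cyano carbon arrives; among the labelled atoms N7 has become more positive by 0.20 e on the way to the transition state, more than any other.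

The Wiberg bond orders (IAO basis, at B3LYP-D3(BJ)/def2-SVP) of the bonds that change, again at the reactant end of the path, the transition state and the product end: N7-C9 0.01, 0.90, 1.18; C4-C9 1.01, 0.48, 0.01; C4-C3 0.94, 1.14, 1.74; C3-N7 1.83, 1.38, 0.99.

C9 is the cyano carbon, held by the quaternary carbon in the starting structure and by the nitrogen in the product, an N-cyano enol with the hydroxyl group on its carbon-carbon double bond. For the two bonds at that carbon, at the transition state N7-C9, which forms, has gone through 76% of its change in bond order, the most among the bonds that form or break, and C4-C9, which breaks, through 53%, the least.

In the mode that belongs to the single imaginary frequency of 442i cm-1 at the transition state, C4-C9 has the largest share of the stretching of the two forming and breaking bonds: 86%.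

Reactant end of the path, transition state, product end: in that order, the sum of the Wiberg orders of the changing bonds that end at one atom: C4 (C4-C9 and C4-C3): 1.95, 1.62, 1.75, the transition state's the lowest of the three; N7 (N7-C9 and C3-N7): 1.84, 2.28, 2.17, the transition state's the highest of the three.

For this walk of the cyano group from carbon to nitrogen the calculation finds a barrier of 68.3 kcal/mol in electronic energy above the minimum at the reactant end of the path at ωB97M-V/def2-TZVP//B3LYP-D3(BJ)/def2-SVP in the gas phase.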